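`CO[c:8]1c(=O)o[cH:4][cH:9][cH:2]1.FC(F)(F)[C:1]#[CH:3]>>CO[C@@:8]12C(=O)O[C@@H:4]([CH:9]=[CH:2]1)[C:1](C(F)(F)F)=[CH:3]2`

`CO[c:8]1c(=O)o[cH:4][cH:9][cH:2]1.CS[C:1]#[CH:3]>>CO[C@@:8]12C(=O)O[C@@H:4]([CH:9]=[CH:2]1)[C:1](SC)=[CH:3]2`

Each of the two reactions drawn here, read from left to right, is a Diels-Alder reaction of a 2-pyrone with an alkyne.

The trifluoromethyl member and the methylthio member share one partner, the pyrone, a six-membered ring of five carbon atoms and one oxygen atom that carries a methoxy group and a carbonyl group. The methoxy group stands on C8, which is bonded to the carbonyl carbon, and the ring oxygen is bonded to C4. The atoms C8, C2, C9 and C4 make up the diene unit, with double bonds drawn at C8-C2 and C9-C4. The other partner in each member is a terminal alkyne, with hydrogen on C3 and the substituent on C1. In both members two bonds form, C8-C3 and C4-C1, and no bond breaks as drawn. C8-C2 drops to a single bond, C9-C4 drops to a single bond, C2-C9 rises to a double bond, and C3-C1 drops from a triple to a double bond. The one group that is changed is the substituent on C1: a trifluoromethyl group in the trifluoromethyl member, attached through carbon, and a methylthio group in the methylthio member, attached through sulfur. In each member the group sits directly on a reacting atom, C1, which gains the bond to C4. Each product is a bridged bicyclic lactone with C8 and C4 as bridgeheads, linked by the carbonyl-oxygen bridge, by the C2-C9 double bond and by the C3-C1 double bond. It keeps the methoxy group on C8 and carries the varied group on C1.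

Every barrier below is an electronic energy at B3LYP-D3(BJ)/def2-SVP; gaps of 1.0 kcal/mol or less are left uncalled; a barrier means, for both members, the height above the separated molecules; the geometries come from the gas phase for both media.

The trifluoromethyl member comes to a barrier of 12.5 kcal/mol in the gas phase, the methylthio member to one of 14.9 kcal/mol; the gap is 2.4 kcal/mol, and the lower barrier is the trifluoromethyl member's.

For the trifluoromethyl member the barrier in a conductor-like polarizable continuum model of toluene is 14.3 kcal/mol, for the methylthio member it is 16.9 kcal/mol; the trifluoromethyl member's is the lower by 2.6 kcal/mol.

From the gas phase to the conductor-like model of toluene the trifluoromethyl member's barrier moves by +1.8 kcal/mol and the methylthio member's by +2.0 kcal/mol; the gap between the two, counted as the methylthio member's barrier less the trifluoromethyl member's, changes from +2.4 kcal/mol to +2.6 kcal/mol, by 0.2 kcal/mol.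

With 533 pairs of 315 reactions of this class counted, a single barrier moves by a median of 0.7 kcal/mol, the gap of a pair by a median of 0.2 kcal/mol, signs left aside; eight of ten gaps stay within 0.5 kcal/mol; among the 344 pairs with a called gap in the gas phase the order is the same in the conductor-like model of toluene for 320, the other way round for none and too close to call for 24; this pair is one of those counted.

If a further pair of this class is in question, the gap in the conductor-like model of toluene is usually found within 0.5 kcal/mol of the gap in the gas phase; a barrier by itself moves by 0.7 kcal/mol in the median, at least twice as far as a gap (0.2 kcal/mol); these numbers leave aside how near the continuum model comes to the truth.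

This pair's own move of the gap, 0.2 kcal/mol, lies within the 0.5 kcal/mol that covers eight cases of ten; the trifluoromethyl member has the lower barrier in the gas phase and in the conductor-like model of toluene alike: the order holds.

How often such an estimate holds was counted on some computed cases of the class; for further cases it may hold less often.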